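The bonds to be made and broken are read off the labelled reaction `CN(C)C(=O)[C:6]1=[N:9][C@@H:2](C)[CH2:1]1>>CN(C)C(=O)[C:6](=[CH2:1])/[N:9]=[CH:2]/C`. C1-C2 breaks, and no pair of atoms gains a new bond. C1-C6 rises to a double bond and N9-C2 rises to a double bond, while C6-N9 drops to a single bond. The step drawn here, read from left to right, is a four-electron ring opening of a 1-azetine.

The reactant `C[C@H:2]1[CH2:1][C:6](C(=O)N(C)C)=[N:9]1` holds a four-membered ring with one nitrogen atom in it. Going round that ring, C1 is bonded to C2, C2 to N9, N9 to C6, and C6 back to C1. The double bond of the ring joins C6 and N9. C6 carries the dimethylamide group, C2 carries a methyl group and one hydrogen, and C1 is a methylene carbon. C2 is a stereocentre in the reactant, and the product has no stereocentre. The product `[CH2:1]=[C:6](/[N:9]=[CH:2]/C)C(=O)N(C)C` has no ring. Its chain runs from the methylene end C1 through C6 and N9 to C2, and the methyl group still stands on C2. The dimethylamide group still stands on C6. In the product, C6-N9 is the single bond between the two double bonds, C1-C6 and N9-C2. All four bonds of the ring stand among the bonds that change, so the whole ring takes part. The dimethylamide group and the methyl group stand outside the ring.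

What the structures leave open is the energy of all this. Where along the path does the transition state lie? How high does it stand? Does the path pass through an intermediate? And where does the product end lie relative to the reactant end?

For the numbers that come next, unless something else is named, an energy here is an electronic energy at B3LYP-D3(BJ)/def2-SVP in the gas phase, and a barrier is counted from the minimum at the reactant end of the path. Throughout, bond orders are Wiberg bond orders in the IAO basis.

Now to the position of the saddle point. The transition state comes at 38% of the stretch of the path in which the bonds change. Judged by how far the bond changes have come, the transition state is central. The climb comes out as a barrier of 32.1 kcal/mol in electronic energy above the minimum at the reactant end of the path at B3LYP-D3(BJ)/def2-SVP in the gas phase, with a barrier of 34.5 kcal/mol in electronic energy above the minimum at the reactant end of the path at ωB97M-V/def2-TZVP//B3LYP-D3(BJ)/def2-SVP in the gas phase beside it. As for an intermediate, the path runs in one stage.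

Attention turns to the one bond that is lost. The distance and the bond order of C1-C2 are the things to read at the saddle point. There, at 38% of the stretch of the path in which the bonds change the electronic energy at B3LYP-D3(BJ)/def2-SVP in the gas phase is 32.1 kcal/mol above the minimum at the reactant end of the path, with C1-C2 at 2.11 Å (bond order 0.56). At what place on the path does this bond reach its halfway mark? C1-C2 is half changed at 41% of the stretch of the path in which the bonds change. The same two carbons, C1 and C2, remain the atoms to look at on the other side of the transition state. At 77% of the stretch of the path in which the bonds change the electronic energy at B3LYP-D3(BJ)/def2-SVP in the gas phase is 17.7 kcal/mol above the minimum at the reactant end of the path, with C1-C2 at 2.44 Å (bond order 0.16). The point at 77% of that stretch is not the path's end: its energy stands 22.5 kcal/mol above the minimum at the product end of the path. The calculation gives a -4.8 kcal/mol reaction energy in electronic energy between the minima at the two ends of the path at B3LYP-D3(BJ)/def2-SVP in the gas phase.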